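Which bonds have to be made here, and which have to give way? In `Cl[C:2]1=[CH:7]C[CH:3]=[CH:5]1.CNC(=O)[CH:9]=[CH2:6]>>CNC(=O)[C@@H:9]1[C@H:7]2C[C@H:3]([CH:5]=[C:2]2Cl)[CH2:6]1` two new bonds form, C7-C9 and C3-C6. They join the ends of the chlorinated ring `Cl[C:2]1=[CH:7]C[CH:3]=[CH:5]1` to the two alkene carbons of the amide `CNC(=O)[CH:9]=[CH2:6]`. Inside the ring, C7-C2 drops to a single bond and C5-C3 drops to a single bond. Between them, C2-C5 rises to a double bond. In the amide partner, C9-C6 drops to a single bond. The chlorine stays on C2 throughout, and the product `CNC(=O)[C@H:9]1[CH2:6][C@H:3]2[CH:5]=[C:2](Cl)[C@@H:7]1C2` keeps it on the new double bond. The amide group stays on C9.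

What does the saddle point look like? Its reacting atoms form a ring of six atoms, the arrangement is endo, and the amide partner is s-cis.

What has to be fixed before any energy is quoted? The convention: the level is B3LYP-D3(BJ)/def2-SVP in the gas phase and the energies are given in electronic energy, unless something else is named; a barrier is counted from the separated molecules. The saddle point and the minima on both sides were optimised at that level. Each of the other levels is a single point on those structures.

How high is the climb, and how does the answer depend on the level that is asked? That is open until the shifts are known. Keeping the name of the functional and asking another basis set, set against B3LYP-D3(BJ)/def2-SVP, B3LYP/6-31G(d)//B3LYP-D3(BJ)/def2-SVP raises the barrier, counted from the separated molecules, by 12.1 kcal/mol, both in electronic energy in the gas phase (this shift includes the effect of dropping the dispersion correction). What does the remaining level do to the same climb? There, set against B3LYP-D3(BJ)/def2-SVP, ωB97X-D/6-311+G(d,p)//B3LYP-D3(BJ)/def2-SVP raises the barrier, counted from the separated molecules, by 7.1 kcal/mol, both in electronic energy in the gas phase.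

Now the barriers themselves can be set side by side, in the same order of levels: with the saddle point and the minima on both sides kept as optimised at B3LYP-D3(BJ)/def2-SVP, the barrier in electronic energy above the separated molecules in the gas phase comes to 7.4 kcal/mol at B3LYP-D3(BJ)/def2-SVP, 19.5 kcal/mol at B3LYP/6-31G(d) and 14.5 kcal/mol at ωB97X-D/6-311+G(d,p).

What does the step release or cost between its two sides? For the geometry's own level the calculation finds a reaction energy of -30.1 kcal/mol in electronic energy between the separate, relaxed molecules of the two sides at B3LYP-D3(BJ)/def2-SVP in the gas phase. The next level yields a reaction energy of -19.5 kcal/mol in electronic energy between the separate, relaxed molecules of the two sides at B3LYP/6-31G(d)//B3LYP-D3(BJ)/def2-SVP in the gas phase. The third single point comes out with a reaction energy of -31.2 kcal/mol in electronic energy between the separate, relaxed molecules of the two sides at ωB97X-D/6-311+G(d,p)//B3LYP-D3(BJ)/def2-SVP in the gas phase.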